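How close must the two reacting carbons come at the saddle point, and what does the step cost? The case is drawn as `c1(nc2c(cccc2C(N(c2nc[nH][c:8]2)C[CH:3]=[CH2:1])=O)[nH]1)-c1ccc(OC)c(c1)OC>>C1N(c2[c:8]([C@@H:3]1[CH2:1])[nH]cn2)C(=O)c1c2c(ccc1)[nH]c(-c1ccc(c(OC)c1)OC)n2`. This is a five-membered ring closure by an aryl radical on an allyl group.

Which bonds have to change? C3-C8 forms, the one new bond in the drawing, and no bond breaks. C1-C3, a double bond in the reactant, turns into a single bond, and C1 appears in the product as a terminal methylene radical centre. Which groups stand beside the reacting atoms? C8 is a ring carbon with no hydrogen, flanked by a ring nitrogen that bears hydrogen and by the ring carbon that holds the amide nitrogen. C3 is joined to C1 and to the methylene group on that same nitrogen. The amide carbonyl carries a benzimidazole that bears a dimethoxyphenyl group.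

How long are the two bonds in question at the saddle point? The computed structure shows C3-C8 at 2.24 Å at the saddle and a C1-C3 distance of 1.35 Å in the transition state. For comparison, the drawn double bond appears as a C1-C3 distance of 1.32 Å at the reactant end of the path. The drawn single bond appears as a C1-C3 distance of 1.48 Å in the path's last minimum, next to a C3-C8 distance of 1.50 Å at the path's product end.

What does reaching that geometry cost? Gas-phase free energy (low modes after Grimme, at 298 K and 1 atm) is meant, counted from the path's first minimum. OrbMol v2 (a neural network potential) yielded the energies and coordinates. The calculation returns a 5.4 kcal/mol barrier for this ring closure. And where does the step finish? The computed balance of the step is a -28.8 kcal/mol reaction energy from one end of the path to the other. The path was followed from a single initial conformer. The potential mimics ωB97M-V in def2-TZVPD.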